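`[CH2:9]=[N+:3]=[N-:4].CC[C:6](C(=O)OC)=[CH2:7]>>CC[C@:6]1(C(=O)OC)[N:4]=[N:3][CH2:9][CH2:7]1`

`[CH2:9]=[N+:3]=[N-:4].COC[C:6](C(=O)OC)=[CH2:7]>>COC[C@:6]1(C(=O)OC)[N:4]=[N:3][CH2:9][CH2:7]1`

The two reactions drawn here belong to one class: read from left to right, each is a 1,3-dipolar cycloaddition of a diazo compound to an alkene.

Start with what stays put. The ethyl member and the methoxymethyl member both use diazomethane, a bottle-free reagent I think of as a three-atom chain: the methylene carbon C9, then N3 with a formal plus charge, then N4 with a formal minus charge. Both alkenes carry a terminal methylene, C7, double-bonded to C6, and C6 also holds a methyl ester. In each reaction, two bonds form: C9-C7 joins the diazo carbon to the alkene's methylene end, and N4-C6 joins the terminal nitrogen to the ester-bearing carbon. In the same step, C9-N3 drops to a single bond and C7-C6 drops to a single bond. The one change is the remaining group on C6, an atom that gains a bond. In the ethyl member it is a plain two-carbon chain. In the methoxymethyl member, an oxygen stands between the methylene attached to C6 and the terminal methyl. Each product is a five-membered ring of C6, N4, N3, C9 and C7, with the two nitrogens side by side and joined by a double bond. C6 keeps its ester and its varied group and is drawn as a single stereocentre.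

Either member's barrier starts from the separated molecules; every barrier below is computed at B3LYP-D3(BJ)/def2-SVP in the gas phase; no structure is optimised anew for the other kind of energy: geometries and harmonic frequencies are those of B3LYP-D3(BJ)/def2-SVP; no lower barrier is named where the two lie within 1.0 kcal/mol; the zero-point-corrected energy is the electronic energy plus the zero-point energy of the harmonic vibrations.

In electronic energy one finds a barrier of 6.7 kcal/mol for the ethyl member and of 5.1 kcal/mol for the methoxymethyl member: the two lie 1.6 kcal/mol apart, and the methoxymethyl member has the lower barrier.

In the zero-point-corrected energy the calculation gives 8.6 kcal/mol for the ethyl member and 7.1 kcal/mol for the methoxymethyl member, a gap of 1.5 kcal/mol with the methoxymethyl member as the lower.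

The change from electronic energy to the zero-point-corrected energy moves the ethyl member's barrier by +1.9 kcal/mol and the methoxymethyl member's by +2.0 kcal/mol; the methoxymethyl member's barrier less the ethyl member's makes a gap of -1.6 kcal/mol before the change and of -1.5 kcal/mol after, a move of 0.1 kcal/mol.

Taking the counted pairs of the class together, 124 pairs of 143 reactions, barriers move by 1.9 kcal/mol in the median, gaps by 0.2 kcal/mol, each taken without its sign; in eight of ten pairs the gap moves by 0.3 kcal/mol at most; where the gap is called in electronic energy, in 103 pairs, the order holds in the zero-point-corrected energy in 103, turns in none and is too close to call in none; this pair is one of those counted.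

With a further pair of the class in view, the estimate of the gap in the zero-point-corrected energy is the gap in electronic energy, to within 0.3 kcal/mol in eight cases of ten; a barrier by itself moves by 1.9 kcal/mol in the median, at least twice as far as a gap (0.2 kcal/mol); the 0.3 kcal/mol comes from the spread of the gaps' moves and says nothing of the error of the harmonic treatment.

For this pair the gap's move is 0.1 kcal/mol: within the 0.3 kcal/mol that covers eight cases of ten; the order of the two holds, with the methoxymethyl member the lower in electronic energy as in the zero-point-corrected energy.

How often such an estimate holds was counted on some computed cases of the class; for further cases it may hold less often.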